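`COC(=O)C[C:7]1=[C:5](C)[CH2:4][N:8]=[N:2][CH2:1]1`

Start with the ring, which has six atoms: four carbons and two nitrogens. The nitrogens N2 and N8 are neighbours, joined by a double bond, and neither carries any other group. Each nitrogen has one methylene beside it, C1 on N2 and C4 on N8, and these two ring carbons bear hydrogens and no substituent. C1 is bonded to C7 and C4 to C5, and C5 and C7 share the ring's carbon-carbon double bond. C5 carries a methyl group. C7 carries a side chain of one methylene and then the ester group, a methyl ester. The step as drawn is `COC(=O)C[C:7]1=[C:5](C)[CH2:4][N:8]=[N:2][CH2:1]1>>COC(=O)C[C:7]([C:5](C)=[CH2:4])=[CH2:1].[N:8]#[N:2]`. As drawn, from left to right, this step is a retro-Diels-Alder loss of dinitrogen from a 3,6-dihydropyridazine to a diene.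

The reactant is a neutral molecule with no formal charges. Two bonds break, C4-N8 and C1-N2, and these are the two links between the nitrogen pair and the ring carbons. The nitrogens depart as one molecule, `[N:8]#[N:2]`, in which N2-N8 is now a triple bond. What remains is the open chain `[CH2:4]=[C:5](C)[C:7](=[CH2:1])CC(=O)OC`, with no ring in it. In this chain C4-C5 rises to a double bond, C7-C1 rises to a double bond, and C5-C7 drops to a single bond. C4 and C1 are now methylene ends of the two new double bonds, and C5 and C7 are joined by the single bond between them. The methyl group stays on C5, and the side chain with its ester group stays on C7.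

Counted from the reactant at its lowest located minimum: electronic energies, gas phase, geometries from B3LYP-D3(BJ)/def2-SVP throughout. At M06-2X/def2-TZVP this step's barrier is 14.3 kcal/mol, at ωB97M-V/def2-TZVP 15.3 kcal/mol: a move by +1.0 kcal/mol. Its class, 326 steps computed alike, has a median of +1.1 kcal/mol for that change, with eight of ten from +0.9 kcal/mol to +1.5 kcal/mol: this step lies inside that span. What to allow for on a next step of this class computed alike: 0.4 kcal/mol around the barrier at M06-2X/def2-TZVP with the class's median added, as in eight of ten or more of these steps. Tried on this step: 15.4 kcal/mol expected, 15.3 kcal/mol found at ωB97M-V/def2-TZVP: off by 0.1 kcal/mol, inside the allowance.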